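Which groups stand at the reacting atoms of `[H]/N=C1/[N:1]=[CH:9][N:4](C)[C:8]1=C>>[H]/N=C1/[N:1](/[CH:9]=[N:4]/C)[C:8]1=C`? A methyl group sits on N4, a methylene end on C8, and one hydrogen on C9, while N1 carries no substituent. A carbon-nitrogen bond forms, a carbon-nitrogen bond breaks, a carbon-nitrogen single bond becomes a double bond and a carbon-nitrogen double bond becomes a single bond: this step and the other members of its class, steps that start from one molecule, taken from two public data sets and computed anew, share this pattern of bonds. In the steps of one class the same bonds change and the same ones share an atom; the members have at most 9 non-hydrogen atoms.

What is the reactant? It is a five-membered ring of N1, C9, N4, C8 and one carbon without a label, which bears an imine group and is bonded to both C8 and N1. C9-N1 is the one double bond inside the ring. The imine group and the methylene end are each joined to the ring by a double bond.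

Which bonds change? C8-N1 forms and N4-C8 breaks. N4-C9 rises to a double bond and C9-N1 drops to a single bond. At the saddle point N1, C9, N4 and C8 form a ring of four atoms.

What is new in the product? It holds a three-membered ring of N1, C8 and the carbon with the imine group. N1 now bears an open chain, in which C9 is doubly bonded to N4, and the methyl group stands on N4 at the end of that chain.

Geometries from B3LYP-D3(BJ)/def2-SVP; on them electronic energies in the gas phase, barriers from the minimum at the reactant end of the path.

This step's barrier reads 99.7 kcal/mol at M06-2X/def2-TZVP and 98.2 kcal/mol at ωB97M-V/def2-TZVP, a move by -1.5 kcal/mol. Over 83 steps of the class, computed alike, that change has a median of -1.7 kcal/mol; its middle eight tenths run from -2.7 kcal/mol to -1.2 kcal/mol: this step lies inside that span. For a next step computed alike expect the barrier at ωB97M-V/def2-TZVP within 1.0 kcal/mol of its barrier at M06-2X/def2-TZVP plus the class's median: the sum lay that near in eight of ten or more of the steps counted. If nothing is added, this step's barrier at M06-2X/def2-TZVP is 1.5 kcal/mol off the one at ωB97M-V/def2-TZVP; adding the median gives 98.0 kcal/mol and leaves 0.2 kcal/mol: within the allowance. This step belongs to the 83 steps counted.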